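Let us start with what the forecaster could see, and what not. It could see two drawn molecules, the list of bonds that change, and the question that was asked. It could see no energy, no length and no bond order from any calculation. You are in the same position for the next few minutes, so look at the drawings with me.

Partner A is `Cl[C:6]1=[CH:9][CH:8]=[CH:2]C1`, which bears C2, C6, C8 and C9, and partner B is `[CH2:4]=[C:1](F)C(=O)OC`, which bears C1 and C4. Partner A is a five-membered carbon ring with two double bonds, and the chlorine stands on C6. Partner B is an alkene in which C1 bears both a fluorine and the methyl ester group, while C4 is a plain methylene end. Which bonds must appear? C6-C4 forms and C2-C1 forms, and that gives the bicyclic product `COC(=O)[C@:1]1(F)[CH2:4][C@:6]2(Cl)[CH:9]=[CH:8][C@H:2]1C2`. Within partner A, C9-C8 rises to a double bond as the drawing of the product shows, while C6-C9 and C8-C2 drop to single bonds, as does C1-C4 in partner B. At the transition state the reacting atoms form a ring of six atoms, and the arrangement is endo, with the ester carbonyl group s-cis to the reacting C1-C4 double bond.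

Now the reasoning from the structures alone. The forecaster reasoned that the ester group would polarise the alkene and make C4 the end that the other molecule reaches first. It expected C6-C4 to be the shorter of the two new bonds at the transition state, and it expected C2-C1 to stay long. The forecaster thought that the chlorine on C6 would blunt this difference somewhat. On the barrier, the forecaster argued that the fluorine should take away a little of the alkene's reactivity, and that the chlorine should do the same for the ring partner. It concluded that the climb should come out somewhat above that of the unsubstituted parent pair. Finally, the forecaster judged that a ring closure releasing a good deal of energy should have an early transition state, with both new bonds expected to be still long.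

What does the optimised saddle point look like? Take the bond at the chlorinated carbon to begin with: the optimised structure has C6-C4 at 2.10 Å at the transition state. On this distance, the forecast of 2.15 Å for C6-C4 is 0.05 Å longer than the calculated value and counts as a hit. Next, look at the bond to the carbon that carries fluorine and ester, where the geometry shows C2-C1 at 2.33 Å. The forecast of 2.42 Å for C2-C1 is 0.09 Å longer than the calculated value and counts as a hit. For scale, you can set beside these the finished bonds, C6-C4 at 1.56 Å at the product end of the path and C2-C1 at 1.57 Å. The saddle point carries a single imaginary frequency of 489i cm-1, and along the path the bonds change in one stage.

How far have the bonds come? A word on conventions before you hear the answer: charges are IAO charges and bond orders are Wiberg bond orders in the IAO basis, at B3LYP-D3(BJ)/def2-SVP. Counted that way, C6-C4 stands at 45% of its change in bond order at the transition state, and C2-C1 stands at 30% of its change in bond order. For the pair you also have a mean value: on average the two forming bonds stand at 38% of their change in bond order. Where, then, does the saddle point stand on the way from reactants to product? The blind forecast that the transition state would be early holds: the transition state is early.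

Does any charge pass between the two molecules? The analysis says that partner A has given up 0.11 e of charge at the transition state. The frontier orbitals can be put beside that number: the gap from the HOMO of partner B to the LUMO of partner A at B3LYP-D3(BJ)/def2-SVP, 6.7 eV, is larger than the gap from the HOMO of partner A to the LUMO of partner B at B3LYP-D3(BJ)/def2-SVP, 4.5 eV.

Only now do we need energies. Here is how they are counted: what follows is enthalpy at ωB97M-V/def2-TZVP on geometries from B3LYP-D3(BJ)/def2-SVP in the gas phase wherever nothing else is named, with each barrier counted from the separated molecules. What does the ring closure release? The computed answer is a reaction energy of -29.9 kcal/mol in enthalpy between the separate, relaxed molecules of the two sides at ωB97M-V/def2-TZVP//B3LYP-D3(BJ)/def2-SVP in the gas phase. What does bending the two molecules into shape cost? Here the electronic distortion energy of partner A at B3LYP-D3(BJ)/def2-SVP in the gas phase, 18.1 kcal/mol, is larger than that of partner B, 10.0 kcal/mol. Against that cost stands an electronic interaction energy of -19.5 kcal/mol between the two distorted partners at the transition state at B3LYP-D3(BJ)/def2-SVP in the gas phase.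

And how high is the climb itself? You will want to know how much it depends on the method, and on fixed structures several methods were tried. One of them yields a barrier of 14.2 kcal/mol in enthalpy above the separated molecules at B3LYP-D3(BJ)/def2-TZVP//B3LYP-D3(BJ)/def2-SVP in the gas phase. The method that sets our convention yields a barrier of 15.5 kcal/mol in enthalpy above the separated molecules at ωB97M-V/def2-TZVP//B3LYP-D3(BJ)/def2-SVP in the gas phase. As to that height, the blind forecast of 17.5 kcal/mol for the barrier in enthalpy above the separated molecules at ωB97M-V/def2-TZVP//B3LYP-D3(BJ)/def2-SVP in the gas phase lies 2.0 kcal/mol over the calculated value and counts as a hit.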